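Start with what sits on the reacting atoms in `COc1cc[c:3](-[c:1]2[n:7][o:4][c:9](=O)[o:8]2)o1>>COc1cc[c:3]([N:7]=[C:1]=[O:8])o1.O=[C:9]=[O:4]`. The left-hand molecule is two rings joined by a single bond: a furan with a methoxy group on the carbon at the other side of its ring oxygen, and a five-membered ring of two carbons, two oxygens and one nitrogen, with a carbonyl group on one of the carbons. C3 is the furan carbon that carries C1. C1 also holds N7 and O8 in its ring. N7 is bound to O4, and the carbonyl carbon C9 closes the ring between O4 and O8. On the right, C3 carries N7, C1 stands between N7 and O8, and O4 has left with C9 as carbon dioxide. So C3-N7 forms, while C3-C1, N7-O4 and C9-O8 break.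

As drawn, from left to right, this step is a loss of carbon dioxide from a dioxazolone to an isocyanate (the Lossen type).

The forecaster reasoned that the weak bond N7-O4 would be the trigger. The forecaster pictured the furan carbon moving over to the nitrogen in one motion with the ring opening. The forecaster expected the furan oxygen and the methoxy group to donate into the ring and hold the barrier down. It thought that breaking the nitrogen-oxygen and carbon-oxygen bonds in a fairly stable ring would need real activation all the same. The forecaster judged carbon dioxide and a conjugated isocyanate to be very stable products. It reasoned that the bond-strength bookkeeping should favor the products.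

Now the height of the climb. Energies are given in electronic energy at ωB97M-V/def2-TZVP//B3LYP-D3(BJ)/def2-SVP in the gas phase, unless something else is named, and a barrier is counted from the reactant at its lowest located minimum. The calculation arrives at a barrier of 42.2 kcal/mol in electronic energy above the reactant at its lowest located minimum at ωB97M-V/def2-TZVP//B3LYP-D3(BJ)/def2-SVP in the gas phase. The blind forecast of 30.0 kcal/mol for the barrier in electronic energy above the reactant at its lowest located minimum at ωB97M-V/def2-TZVP//B3LYP-D3(BJ)/def2-SVP in the gas phase came out 12.2 kcal/mol too low.

A barrier depends on where the count starts. The minimum at the reactant end of the path is a second starting point, and from there the calculation has a barrier of 41.2 kcal/mol in electronic energy above the minimum at the reactant end of the path at ωB97M-V/def2-TZVP//B3LYP-D3(BJ)/def2-SVP in the gas phase.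

Next, keep the geometries and swap the method: the barrier in electronic energy above the reactant at its lowest located minimum in the gas phase, always with the saddle point and the minima on both sides as optimised at B3LYP-D3(BJ)/def2-SVP, comes to 38.1 kcal/mol at B3LYP-D3(BJ)/def2-SVP, 34.3 kcal/mol at B3LYP-D3(BJ)/def2-TZVP, 41.9 kcal/mol at PBE0-D3(BJ)/def2-TZVP, 42.8 kcal/mol at ωB97X-D/def2-TZVP and 42.2 kcal/mol at ωB97M-V/def2-TZVP. Take the shifts one at a time. In electronic energy in the gas phase, the change from B3LYP-D3(BJ)/def2-SVP to B3LYP-D3(BJ)/def2-TZVP//B3LYP-D3(BJ)/def2-SVP lowers the barrier, counted from the reactant at its lowest located minimum, by 3.8 kcal/mol. Next, in electronic energy in the gas phase, the change from B3LYP-D3(BJ)/def2-SVP to PBE0-D3(BJ)/def2-TZVP//B3LYP-D3(BJ)/def2-SVP raises the barrier, counted from the reactant at its lowest located minimum, by 3.9 kcal/mol. Then, in electronic energy in the gas phase, the change from B3LYP-D3(BJ)/def2-SVP to ωB97X-D/def2-TZVP//B3LYP-D3(BJ)/def2-SVP raises the barrier, counted from the reactant at its lowest located minimum, by 4.7 kcal/mol.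

Continuum solvent comes last. Going from the gas phase to a conductor-like polarizable continuum model of acetonitrile at B3LYP-D3(BJ)/def2-SVP, in electronic energy, lowers the barrier, counted from the reactant at its lowest located minimum, by 2.6 kcal/mol. Likewise, going from the gas phase to the SMD (solvation model based on density) continuum model of acetonitrile at B3LYP-D3(BJ)/def2-SVP, in electronic energy, lowers the barrier, counted from the reactant at its lowest located minimum, by 2.8 kcal/mol. Next, going from the gas phase to a conductor-like polarizable continuum model of toluene at B3LYP-D3(BJ)/def2-SVP, in electronic energy, lowers the barrier, counted from the reactant at its lowest located minimum, by 1.3 kcal/mol. Finally, going from the gas phase to the SMD (solvation model based on density) continuum model of toluene at B3LYP-D3(BJ)/def2-SVP, in electronic energy, lowers the barrier, counted from the reactant at its lowest located minimum, by 1.4 kcal/mol.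

Now to where the step leads. The path closes with a reaction energy in electronic energy between the minima at the two ends of the path at ωB97M-V/def2-TZVP//B3LYP-D3(BJ)/def2-SVP in the gas phase that comes to -40.5 kcal/mol. The same path also carries a reaction energy in electronic energy between the minima at the two ends of the path at B3LYP-D3(BJ)/def2-SVP in the gas phase that comes to -44.9 kcal/mol. The third figure is a reaction energy in electronic energy between the separate, relaxed molecules of the two sides at ωB97M-V/def2-TZVP//B3LYP-D3(BJ)/def2-SVP in the gas phase that comes to -38.4 kcal/mol. The blind forecast of -58.0 kcal/mol for the reaction energy in electronic energy between the separate, relaxed molecules of the two sides at ωB97M-V/def2-TZVP//B3LYP-D3(BJ)/def2-SVP in the gas phase came out 19.6 kcal/mol too low.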